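`CC(=O)/[CH:8]=[N+:5](/C)[O-:9].COC(=O)[CH:7]=[CH2:2]`

Read from the structures as drawn, the groups on the reacting atoms are an acetyl group on C8 and a methyl ester group on C7 in `CC(=O)/[CH:8]=[N+:5](/C)[O-:9].COC(=O)[CH:7]=[CH2:2]>>COC(=O)[C@H:7]1[O:9][N:5](C)[C@@H:8](C(C)=O)[CH2:2]1`. As drawn, from left to right, this step is a 1,3-dipolar cycloaddition of a nitrone to an alkene.

The nitrone brings a chain of three reacting atoms: C8, N5 and O9. C8 carries one hydrogen as well as the acetyl group, whose ketone carbonyl carbon is bonded directly to C8. C8 is joined to N5 by a double bond. N5 carries a methyl group and a formal positive charge. O9 is bonded to N5 alone and carries a formal negative charge.

The alkene brings two reacting atoms, C7 and C2, joined by a double bond. C7 carries one hydrogen and the methyl ester group, whose carbonyl carbon is bonded directly to C7. C2 is a methylene end with two hydrogens and no other group. Each partner therefore has one reacting carbon with a carbonyl group directly attached, and the alkene's second carbon carries only hydrogen.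

Two bonds form between the partners. C8-C2 joins the acetyl-bearing carbon of the nitrone to the methylene end of the alkene. O9-C7 joins the oxygen of the nitrone to the ester-bearing carbon. C8-N5 drops to a single bond, and C2-C7 drops to a single bond. N5 and O9 stay joined, and the product as drawn carries no formal charges.

The product is a saturated ring of five atoms, running C7, O9, N5, C8, C2 and back to C7. The oxygen and nitrogen are neighbours in this ring. The methyl group stays on N5, the acetyl group on C8 and the methyl ester group on C7. C2 stands between the two carbons that bear carbonyl groups, and it remains a methylene unit. C7 and C8 are both drawn as stereocentres, each with one hydrogen.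

In the calculation, the reacting atoms at the saddle point form a ring of five atoms, and the transition state is exo.

A bond's progress is the share made of its change in Wiberg bond order from end to end of the path; the energies, electronic, in the gas phase, at B3LYP-D3(BJ)/def2-SVP, count from the complex of the two partners. The step has a barrier of 15.3 kcal/mol and a reaction energy of -15.0 kcal/mol. The saddle point in numbers: C8-C2 2.06 Å (bond order 0.47) and O9-C7 2.16 Å (bond order 0.32). At the saddle point the two forming bonds have come 41% of their way on the mean; its class, 415 steps computed alike, has a median of 39%, with eight of ten from 30% to 42%: this step lies at the upper edge of that span, within a point of its end. Of these steps the half with a reaction energy of -20.9 kcal/mol or under has its saddle points at a median of 37%, the other half at 41%: in this class the bonds have come less far at the saddle points of the more downhill steps; this step is of the less downhill half. Its class beside two others computed alike, in the order of their median reaction energies; each gives that median and the median of how far the bonds have come at the saddle points: 149 steps of the kind a 1,3-dipolar cycloaddition of a nitrile imine to an alkyne: -107.9 kcal/mol, 15%; this step's own class, 415 steps: -20.9 kcal/mol, 39%; 44 steps of the kind a loss of carbon dioxide from a 1,3,4-oxathiazol-2-one to a nitrile sulfide: +8.6 kcal/mol, 62%. In this step's class the bonds have come within 9 points of the class's median in eight of ten or more of the steps: so much to allow for on a next step of the class; less far the more downhill that next step is. For steps of this kind the more reliable ωB97M-V/def2-TZVP puts the reaction energy about 7 kcal/mol lower than B3LYP-D3(BJ)/def2-SVP does, which would make it about -22 kcal/mol for this step. At ωB97M-V/def2-TZVP the median reaction energy for this step's class would be about -28 kcal/mol in place of -20.9 kcal/mol. At ωB97M-V/def2-TZVP the median reaction energy for the loss of carbon dioxide from a 1,3,4-oxathiazol-2-one to a nitrile sulfide would be about +18 kcal/mol in place of +8.6 kcal/mol.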